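At the reactant end two molecules lie side by side. One is `[H]/[O+:9]=[C-:4]/[CH2:1][OH:3]`: the carbon C4 carries a formal negative charge, is drawn with a double bond to the positively charged, protonated oxygen O9, and is joined to the methylene carbon C1, which bears the hydroxyl oxygen O3. The other is `O[C:7](O)=[O:6]`, whose carbon C7 holds two hydroxyl groups and the doubly bonded oxygen O6.

The product is `O[C:7](O)([O:6][C:4]([OH:9])=[CH2:1])[OH:3]`. Reading the two sides against each other names the bonds at stake. C4-O6 forms. C7-O3 forms. C1-O3 breaks, so the hydroxyl group leaves its methylene carbon and ends on C7. In the drawn structures C4-O9 drops to a single bond, C4-C1 rises to a double bond, and C7-O6 drops to a single bond. At the transition state the reacting atoms form a ring of five atoms.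

Three things are open. Where on the path does the transition state lie? How high is it? And which of the two new bonds to oxygen comes along the path ahead of the other?

Two conventions are needed for what comes next. For the bonds, bond orders are Wiberg bond orders in the IAO basis and charges are IAO charges. For the energies, what follows is electronic energy at B3LYP-D3(BJ)/def2-SVP in the gas phase wherever nothing else is named, with each barrier counted from the complex of the two partners.

The place to look now is the pair of contacts between the two molecules, from C4 to O6 and from C7 to O3, together with the bond that still holds the hydroxyl group on C1. In the computed path, 24% into the stretch of the path in which the bonds change, the electronic energy at B3LYP-D3(BJ)/def2-SVP in the gas phase stands at 19.1 kcal/mol above the complex of the two partners; C4-O6 is 1.96 Å long (bond order 0.27), C7-O3 is 2.23 Å long (0.09), C1-O3 is 1.44 Å long (0.94).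

How does the path run as a whole, in one piece or with a pause on the way? According to the calculation, the path has a single stage.

Where is its top? On this path the transition state comes at 61% of the stretch of the path in which the bonds change. By the measure of the bonds themselves, judged by how far the bond changes have come, the transition state is central.

How high is that top? The calculation gives a barrier in electronic energy above the complex of the two partners at B3LYP-D3(BJ)/def2-SVP in the gas phase that comes to 37.6 kcal/mol. A single-point energy on the same geometry yields a barrier in electronic energy above the complex of the two partners at ωB97M-V/def2-TZVP//B3LYP-D3(BJ)/def2-SVP in the gas phase that comes to 37.8 kcal/mol.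

Which of the two new bonds is the one to watch at the top? There, C4-O6 is further along than C7-O3 at the transition state.

Does the same sequence hold over the whole path? The answer of the calculation is that along the path C7-O3 lags behind C4-O6.

What remains is the product end, where the thing to look at is the hydroxyl oxygen O3, its old partner C1 and its new partner C7, and beside them the link from C4 to O6. Close to the end of the stretch, 99% into the stretch of the path in which the bonds change, the electronic energy at B3LYP-D3(BJ)/def2-SVP in the gas phase stands at 1.5 kcal/mol above the complex of the two partners; C4-O6 is 1.41 Å long (bond order 0.94), C7-O3 is 1.44 Å long (0.93), C1-O3 is 2.16 Å long (0.07).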